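`CCC(=O)[N-:3][N+:4](C)=[CH2:6].FC(F)C[C:9]#[CH:5]`

In the reaction as drawn, a propanoyl group sits on N3 and a methyl group on N4, while the alkyne partner carries a difluoroethyl group on C9 and a hydrogen on C5: `CCC(=O)[N-:3][N+:4](C)=[CH2:6].FC(F)C[C:9]#[CH:5]>>CCC(=O)[N:3]1[N:4](C)[CH2:6][C:9](CC(F)F)=[CH:5]1`. The step drawn here, read from left to right, is a 1,3-dipolar cycloaddition of an azomethine imine to an alkyne.

One molecule, `[CH2:6]=[N+:4](C)[N-:3]C(=O)CC`, is an open chain of three atoms, N3, N4 and C6. N3 carries the formal negative charge and N4 the formal positive charge, and N4 is double-bonded to C6, a methylene end with two hydrogens. The other, `[CH:5]#[C:9]CC(F)F`, is a terminal alkyne, and its side chain is attached to C9 through a methylene carbon. The product, `CCC(=O)N1C=C(CC(F)F)CN1C`, is a neutral five-membered ring containing two adjacent nitrogens.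

Two bonds form. N3-C5 joins the nitrogen bearing the propanoyl group to the alkyne carbon bearing hydrogen, and C6-C9 joins the methylene carbon to the alkyne carbon bearing the difluoroethyl group. The drawing shows no pair of atoms losing its bond altogether. C6-N4 drops to a single bond, and C9-C5, a triple bond in the alkyne, is a double bond in the ring. The formal charges on N3 and N4 are gone from the product.

A reaction energy is the difference between the separate, relaxed molecules of the two sides; the two levels differ in how the energy is computed, not in the structures: the geometries are those of B3LYP-D3(BJ)/def2-SVP; the energies are electronic, in the gas phase. The reaction energy of this step is -66.5 kcal/mol at B3LYP-D3(BJ)/def2-SVP, -57.7 kcal/mol at B3LYP-D3(BJ)/def2-TZVP: the reaction energy shifts by +8.8 kcal/mol. For this class (448 counted steps), the shift has its median at +9.2 kcal/mol; +8.2 kcal/mol to +10.2 kcal/mol holds eight of ten; among those counted, this step lies inside that span. For a further step in this class, its reaction energy at B3LYP-D3(BJ)/def2-SVP plus 9.2 kcal/mol stands for the one at B3LYP-D3(BJ)/def2-TZVP; 1.0 kcal/mol is the margin, as far as that span reaches from the median; the margin is on the shift between the two levels alone, not on how accurate either level is. On this step: -66.5 kcal/mol plus 9.2 kcal/mol gives -57.3 kcal/mol; at B3LYP-D3(BJ)/def2-TZVP the calculation gives -57.7 kcal/mol; the two values lie 0.4 kcal/mol apart, inside the margin; the rule aside, 8.8 kcal/mol separates the value at B3LYP-D3(BJ)/def2-SVP from the value at B3LYP-D3(BJ)/def2-TZVP.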